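`CCC(=O)/[CH:9]=[CH:6]/[CH2:4][O:3][C:2]#[N:5]`

N5-C9 forms and O3-C4 breaks; those are the two bonds that have to be made and broken. The starting material is `CCC(=O)/[CH:9]=[CH:6]/[CH2:4][O:3][C:2]#[N:5]`, and it reads easily from one end to the other. An ethyl group sits on a ketone carbonyl, and that carbonyl carbon is attached directly to C9. C9 is one end of a carbon-carbon double bond, drawn trans, and C6 is the other end. Each of these two alkene carbons carries one hydrogen. C6 is joined to C4, a methylene carbon, and C4 holds O3. O3 is joined in turn to C2, and C2 is tied to the terminal nitrogen N5 by a triple bond. The cyano group therefore hangs on oxygen at the end of the chain, and its nitrogen carries no substituent.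

The other bonds of the chain shift in the same step. C6-C9 drops to a single bond. C4-C6 rises to a double bond. C2-O3 rises to a double bond. N5-C2 goes from triple to double. At the transition state the six atoms N5, C2, O3, C4, C6 and C9 form a ring, and the ketone carbonyl is s-cis to the reacting C6-C9 double bond.

The product is `CCC(=O)[C@@H:9]([CH:6]=[CH2:4])[N:5]=[C:2]=[O:3]`, an isomer of the starting material. C9 is now a saturated carbon with four different groups on it: a hydrogen, the ketone carbonyl, N5 and C6. It is a stereocentre, drawn as one configuration. The ketone and its ethyl group stay on C9 unchanged. N5 now carries the isocyanate group, with N5, C2 and O3 in a row and O3 at the end. C6 and C4 make up a vinyl group on C9, with C4 as its terminal methylene.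

For this reaction's class there is a card, counted over 46 reactions that we computed ourselves; as drawn, each is a [3,3]-sigmatropic rearrangement of an allylic cyanate or thiocyanate to an isocyanate or isothiocyanate, and each has a path that joins its two ends; all of them vary in the (E) group on the end carbon of the allyl part of the cyanate. The level is ωB97M-V/def2-TZVP//B3LYP-D3(BJ)/def2-SVP in the gas phase, the energies are electronic, and a barrier counts from the minimum at the reactant end of the path. From 13.1 kcal/mol to 19.0 kcal/mol run the middle eight tenths of the card's barriers; the median of all is 18.0 kcal/mol. Tried on its own members, each left out in turn, the median of the others misses the calculated barrier by 1.6 kcal/mol on the mean; 76% of these estimates lie within two kcal/mol. For this reaction the estimate, the median of the other members, is 18.0 kcal/mol. The calculation gives a barrier of 18.8 kcal/mol. Against the card's middle eight tenths this barrier lies inside the span. At 0.8 kcal/mol too low, the estimate's miss is smaller than the card's mean error of 1.6 kcal/mol. At the saddle point, for N5-C9 eight of ten of the card's reactions have 2.42 Å to 2.59 Å, the card estimates 2.49 Å, and the calculation gives 2.43 Å; for O3-C4 eight of ten of the card's reactions have 2.03 Å to 2.10 Å, the card estimates 2.06 Å, and the calculation gives 2.03 Å. The saddle point is early, judged by how far the bond changes have come.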